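`[CoH:1]<-1(<-[C-]#[O+])(<-[CH2:2]=[CH:5]1[C@@H]1N(c2ccc(cc2C(C1)=O)F)C(=O)OC)(<-[C-:3]#[O+])<-[C-]#[O+]`

The organic partner is a fluorinated quinolinone, a ketone ring fused to benzene, with a methyl carbamate on its nitrogen and a vinyl group on the carbon beside that nitrogen. That vinyl group sits side-on on Co1 through C2 and C5, and the same metal carries the hydride H1.

Here is the step: `[CoH:1]<-1(<-[C-]#[O+])(<-[CH2:2]=[CH:5]1[C@@H]1N(c2ccc(cc2C(C1)=O)F)C(=O)OC)(<-[C-:3]#[O+])<-[C-]#[O+]>>[Co:1](<-[C-]#[O+])(<-[C-:3]#[O+])(<-[C-]#[O+])[C@@H:5]([C@@H]1N(c2c(C(=O)C1)cc(cc2)F)C(=O)OC)[CH3:2]`.

What else sits on the metal? In the starting complex Co1 bears three carbon monoxide ligands. What happens here is an insertion of an alkene into a cobalt-hydrogen bond that gives the branched alkyl. What happens to the bonds? C2-H1 forms while Co1-H1 and Co1-C2 turn into an agostic contact. Where does the hydrogen finish? At the end H1 and C2 are held by Co1 in an agostic contact that is not drawn. And the carbonyl carbon C3? At the start C3 stands opposite H1 on Co1, and at the end it stands beside H1. The alkene starts turned across the bond from Co1 to H1 and must line up on the way.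

OrbMol v2 (a neural network potential) produced energies and geometries; OrbMol v2 aims to copy ωB97M-V/def2-TZVPD, and a small network taught at that level on similar steps corrected geometries and energies alike. All three points were computed with paired spins, as a singlet. This is one step of the cycle, from a complex taken as already formed. One arrangement of the ligands was computed. No other reactive group of the molecule was tested.

The forecaster had the structures, the type of step, the method and a remark on the start, and no number. The forecaster read the metal as a trigonal bipyramid, with the hydride on the axis and the alkene in the equatorial plane, and it reasoned that the alkene must turn until C2 and C5 lay roughly in one plane with the Co1-H1 bond. It judged that this turn would cost energy, as the alkene gave up electrons it received back from the metal and the equatorial carbonyls bent aside. It expected the hydrogen transfer itself to be easy, reasoning that a hydride on an electron-poor carbonyl metal is mobile and that its spherical orbital bonds in any direction. It also reasoned that the agostic contact in the product spared H1 any full separation from the metal at the saddle. The forecaster judged that the ring bearing the carbamate added some crowding at C5, while its electron-withdrawing groups only slightly favoured the carbon-metal bond there. It therefore expected a modest barrier, spent mostly on rotation and crowding. It pictured an early to middling saddle, with Co1-H1 stretched only slightly and H1 still far from C2.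

What does the calculation give? Barriers are counted from the starting minimum, as gas-phase electronic energy. The step needs a climb of 8.3 kcal/mol to the saddle point. The path was traced from one initial conformer. The forecast of 9.0 kcal/mol for the barrier came out 0.7 kcal/mol too high. And the balance of the step? The end minus the start comes to 0.4 kcal/mol, and the two count as level. Zero-point energy is left out of the electronic energies, while a hydrogen moves in this step.

Now turn to the geometry. What about the new bond? C2-H1 is 1.63 Å at the transition state and 1.17 Å at the end. The guess for C2-H1 in the transition state, 1.72 Å, lay 0.09 Å too long. And the hydride on the metal? Co1-H1 stands at 1.50 Å at the transition state, against 1.47 Å at the start and 1.74 Å at the end. The guess of 1.53 Å for Co1-H1 at the saddle point came out 0.03 Å too long. What of the carbon leaving the metal? At the transition state Co1-C2 stands at 2.13 Å; it is 2.07 Å at the start and 2.20 Å at the end. And the carbon that stays? Co1-C5 goes from 2.09 Å in the transition state to 1.97 Å at the end. The bond between the two alkene carbons? C5-C2 runs from 1.39 Å at the start to 1.40 Å in the transition state and to 1.50 Å at the end. What does the carbonyl do? At the start Co1-C3 is 1.83 Å, at the saddle point 1.78 Å, at the end 1.79 Å. Finally, how does the hydride lie against the carbon that stays? At the saddle point the angle C5-Co1-H1 comes to 88°. The calculation did not choose which carbon ends on cobalt; the drawing set it.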